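Notes to self, one step to keep straight: `COC(OC)[C:7]1=[CH:4][CH:8]=[CH:1][CH2:5][S:3]1>>COC(OC)[C:7](/[CH:4]=[CH:8]\[CH:1]=[CH2:5])=[S:3]`.

The forecaster thought that S3-C5 would be a long, weak bond that should stretch at relatively little cost.

The step drawn here, read from left to right, is a six-electron ring opening of a 2H-thiopyran, in which the bond from sulfur to the saturated ring carbon breaks, to an open-chain thiocarbonyl compound with a cis middle double bond.

Reading the drawing before anything else: the reactant is a six-membered ring with one sulfur in it. Going round it gives S3, C7, C4, C8, C1 and C5, with C4-C7 and C1-C8 drawn double, C5 as the saturated methylene carbon and the dimethoxymethyl group sitting on C7. In the drawn product the ring is gone, and the chain ends in a thiocarbonyl at C7 on one side and a terminal methylene at C5 on the other. As S3-C5 breaks, S3-C7 rises to a double bond, C5-C1 rises to a double bond and C8-C4 rises to a double bond, while C1-C8 drops to a single bond and C4-C7 drops to a single bond.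

Back to the forecaster's cost accounting. It reasoned that the open form would have to pay for a poor carbon-sulfur pi bond and for the conjugation lost from the ring. The thiocarbonyl end was expected to take up the shifting pi density poorly, and that should add to the cost. The dimethoxymethyl group was expected to shift the barrier only marginally. The forecaster concluded that the barrier should stay well below the cost of a homolytic rupture. For the geometry, the forecaster expected S3-C5 to stretch to a distance where overlap around the pericyclic array would stay substantial. The forecaster expected the open form to lie above the ring, and it reasoned that this would move the saddle point slightly past the midpoint. The forecaster concluded that the transition state should still count as central overall.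

On to the computed path. The path runs in one stage, and the saddle point on it has a single imaginary frequency of 280i cm-1.

How far does the breaking bond stretch? The optimised structures have S3-C5 measuring 1.83 Å at the reactant end of the path and S3-C5 measuring 2.61 Å at the transition state. The forecast of 2.45 Å for S3-C5 is 0.16 Å shorter than the calculated value.

Next question: how high is the climb out of the ring? The level is ωB97M-V/def2-TZVP//B3LYP-D3(BJ)/def2-SVP in the gas phase, the energies are given in electronic energy and a barrier is counted from the minimum at the reactant end of the path, unless something else is named. A quick check on the surroundings comes ahead of the main figures. Going from the gas phase to a conductor-like polarizable continuum model of acetonitrile at B3LYP-D3(BJ)/def2-SVP, in electronic energy, moves the barrier, counted from the reactant at its lowest located minimum, by 0.3 kcal/mol: the two values count as about the same. Going from the gas phase to a conductor-like polarizable continuum model of toluene at B3LYP-D3(BJ)/def2-SVP, in electronic energy, moves the barrier, counted from the reactant at its lowest located minimum, by 0.1 kcal/mol: the two values count as about the same. For the climb itself, on the geometries optimised at B3LYP-D3(BJ)/def2-SVP, the saddle point's and those of the minima on both sides, the barrier in electronic energy above the minimum at the reactant end of the path in the gas phase comes to 27.5 kcal/mol at B3LYP-D3(BJ)/def2-SVP, 27.4 kcal/mol at B3LYP-D3(BJ)/6-31G(d), 32.9 kcal/mol at M06-2X/6-311+G(d,p), 33.2 kcal/mol at PBE0-D3(BJ)/def2-TZVP and 35.4 kcal/mol at ωB97M-V/def2-TZVP. The blind forecast of 28.0 kcal/mol for the barrier in electronic energy above the minimum at the reactant end of the path at ωB97M-V/def2-TZVP//B3LYP-D3(BJ)/def2-SVP in the gas phase lies 7.4 kcal/mol under the calculated value. The step as a whole carries a reaction energy of 29.0 kcal/mol between the minima at the two ends of the path, in electronic energy at ωB97M-V/def2-TZVP//B3LYP-D3(BJ)/def2-SVP in the gas phase.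

What remains is the look of the saddle point, so I go through the atoms and bonds of the ring. By bond order is meant the Wiberg bond order in the IAO basis, by charge the IAO charge, at B3LYP-D3(BJ)/def2-SVP. At one end of the breaking bond, S3 carries a charge of 0.16 e on S3 at the reactant end of the path and a charge of -0.04 e on S3 at the transition state. At the other end, C5 carries a charge of -0.32 e on C5 at the reactant end of the path and a charge of -0.21 e on C5 at the transition state.

How far have the bonds moved at that point? The breaking bond stands at an S3-C5 bond order of 0.32, and S3-C5 has covered 74% of the way to its product bond order. The bonds heading for double character show an S3-C7 bond order of 1.55, a C5-C1 bond order of 1.57 and a C8-C4 bond order of 1.47. The bonds drawn double in the ring show a C1-C8 bond order of 1.33 and a C4-C7 bond order of 1.33. The blind forecast that the transition state would be central does not hold: the saddle point is late.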